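How high is the barrier when this amide turns about its nitrogen? We start at the board, with the drawing in front of us.

`[CH:3](Cl)(Cl)[C:1]([NH:6][c:2]1nc2c(cnc(n2)C)cc1-c1c(Cl)cccc1Cl)=[O:5]`

We read it atom by atom. A pair of fused aromatic rings forms the core, and both rings hold nitrogen. A methyl group sits on one ring, between two ring nitrogens. The ring carbon C2 belongs to the other ring. One neighbour of C2 is a ring nitrogen, and the other neighbour carries a phenyl ring with chlorine on both ortho positions. C2 is bonded to N6, which holds H6 and the carbonyl carbon C1. C1 carries O5 and C3, and C3 carries two chlorines and a hydrogen.

The motion is a turn about the bond from carbon to nitrogen of an N-aryl amide. The moving part is C1-N6, with O5 and the dichloromethyl carbon C3 on one end, and H6 and the ring carbon C2 on the other. A neural network potential named OrbMol v2 supplied the energies and geometries.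

The drawing leaves several things open, and we write them up as questions. Which atoms hold the side of O5 at each end of the motion? How far does the turning bond stretch on the way? Do the bonds at N6 stay in one plane? Do C1-O5 and C1-C3 take part? Does C2-N6 stay still? How far apart do the two minima lie, and what does the way back cost?

We take the shape at the three points, torsions first. The side of O5 is held by H6 before the turn and by C2 after the turn. Before the turn the torsion O5-C1-N6-H6 is about 10°, at the saddle point 121°, after the turn about 160°. The dihedral angle O5-C1-N6-C2 runs from about -175° before the turn to -93° in the transition structure and to about 5° after the turn. Now we turn to the bonds and the angles. C1-N6 runs from 1.39 Å before the turn to 1.44 Å in the transition structure and to 1.38 Å after the turn. The total of the bond angles around N6 reads about 350° at the transition state, against 360° before the turn and 356° after the turn. C1-O5 is 1.20 Å before the turn, 1.19 Å in the transition state and 1.20 Å after the turn. C1-C3 is 1.53 Å before the turn, 1.53 Å at the saddle point and 1.55 Å after the turn. C2-N6 turns as well on the way.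

OrbMol v2 was built to copy ωB97M-V in def2-TZVPD. With the shape on the board, we turn to the energies.

Gas-phase electronic energy is meant, measured from the first minimum. The turn takes a barrier of 10.8 kcal/mol. The path was traced from a single initial conformer. The second minimum sits 4.4 kcal/mol above the first. From there the molecule faces a return barrier of 6.4 kcal/mol. Just one of the two paths over the top was computed.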